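Start with what sits on the reacting atoms as drawn: `c1ccc([C:7]#[N+:6][CH2-:3])cc1.c1cc([C:2]#[CH:5])ccn1>>c1ccc([C:7]2=[N:6][CH2:3][CH:5]=[C:2]2c2ccncc2)cc1`. The step drawn here, read from left to right, is a 1,3-dipolar cycloaddition of a nitrile ylide to an alkyne.

The ylide, `c1ccc([C:7]#[N+:6][CH2-:3])cc1`, is a chain of three atoms, C7, N6 and C3, with a phenyl ring at one end. C7 carries that phenyl ring and has no hydrogen. N6 stands in the middle with the formal plus charge, and nothing is attached to it apart from C7 and C3. C3 is a methylene end: two hydrogens and the formal minus charge. The phenyl ring has no further substituent.

The alkyne, `c1cc([C:2]#[CH:5])ccn1`, gives two reacting carbons. C2 carries a pyridine ring, attached through the ring carbon opposite the ring nitrogen, and has no hydrogen. C5 is the terminal carbon and has one hydrogen. The pyridine ring has no further substituent either. So both partners have unlike ends: phenyl ring on C7 and two hydrogens on C3 in the ylide, pyridine ring on C2 and one hydrogen on C5 in the alkyne.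

The product is `c1ccc([C:7]2=[N:6][CH2:3][CH:5]=[C:2]2c2ccncc2)cc1`, and it contains a five-membered ring with one nitrogen and four carbons. Going round from the nitrogen, the ring runs N6, C3, C5, C2, C7 and back to N6. There are no formal charges left in this structure.

Now the bonds. C7-C2 forms, joining the carbon with the phenyl ring to the carbon with the pyridine ring, so these two ring-bearing carbons end up as neighbours in the product. C3-C5 forms, joining the methylene end to the terminal alkyne carbon. That makes two new carbon-carbon bonds, and no bond breaks as drawn. C2-C5, drawn triple in the alkyne, drops to a double bond.

In the product, C3 is a ring methylene with its two hydrogens, bonded to N6 and C5. C5 keeps its one hydrogen, and C2 keeps the pyridine ring. C7 keeps the phenyl ring and is double-bonded to N6.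

At B3LYP-D3(BJ)/def2-SVP in the gas phase: electronic energies, counted from the complex of the two partners; a bond's progress is the share made of its change in Wiberg bond order between the path's two ends. The barrier comes to 10.3 kcal/mol, the reaction energy to -82.9 kcal/mol. The saddle point has C7-C2 at 2.60 Å (bond order 0.12) and C3-C5 at 2.39 Å (bond order 0.25). 17%: so far, on the mean, the two forming bonds have come at the saddle point; over 47 steps of the class, computed alike, the median is 16%, and the middle eight tenths run from 14% to 20%: this step lies inside that span. Halved at the median of their reaction energies, -91.4 kcal/mol, these steps show a median of 16% at the saddle points of the more downhill half and of 17% in the other half: within a point of each other: in this class the two halves do not part; this step is of the less downhill half. From class to class: of the 116 classes computed alike, the third whose median reaction energies are the most downhill (-107.7 kcal/mol to -31.9 kcal/mol) has its classes' saddle points at a median of 27%, the middle third 40%, the third at the uphill end (-6.0 kcal/mol to +37.8 kcal/mol) 51%; this step's class, at -91.4 kcal/mol, is of the first third; for related steps textbooks know this direction, the more downhill the earlier the saddle point, as the Hammond postulate. On a next step of this step's class allow for 4 points to either side of the class's median: eight of ten or more of its steps lie within that.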